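To the forecaster the first thing to see in these structures was a pericyclic array of six carbons. The step as drawn is `C[Si](C)(C)[C@H:4]([CH2:9][CH:1]=[CH2:3])[C:8](Cl)=[CH2:6]>>C[Si](C)(C)/[CH:4]=[C:8](\Cl)[CH2:6][CH2:3][CH:1]=[CH2:9]`.

In the reactant C4 carries the trimethylsilyl group and C8 the chlorine. The chain runs C3, C1, C9, C4, C8, C6, with a double bond at each end. C3-C6 forms and C9-C4 breaks. C1-C9 rises to a double bond, as does C4-C8, while C3-C1 and C8-C6 each drop to a single bond. The step drawn here, read from left to right, is a Cope rearrangement.

How high should the barrier be? The forecaster reasoned that C4 would take on partial radical or allylic character on the way over. It thought the silyl group would mildly stabilise that character and loosen the breaking bond. The chlorine on C8 was thought to stabilise the delocalised allyl half through its lone pairs. The forecaster concluded that both groups would lower the barrier somewhat against the unsubstituted diene.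

What should the two partial bonds look like? Both should stay close to each other in length at the saddle point. The forecaster reasoned that the bond to the silyl-bearing carbon should be slightly further on in cleavage than the new bond would be in formation, and mistook this for a reason that C9-C4 would be the shorter of the pair, though further cleavage lengthens a bond.

And where should the saddle point lie on the path? The forecaster judged that bond breaking and bond making would be comparably developed. It reasoned that the step would release only a small amount of energy, and it concluded that the transition state would lie centrally between reactant and product.

Now the barrier itself. Unless the sentence names something else, read every energy as electronic energy at ωB97M-V/def2-TZVP on geometries from B3LYP-D3(BJ)/def2-SVP in the gas phase and every barrier as measured from the reactant at its lowest located minimum. Keeping the structures of the saddle point and of the minima on both sides as B3LYP-D3(BJ)/def2-SVP gave them, the barrier in electronic energy above the reactant at its lowest located minimum in the gas phase is 29.0 kcal/mol at B3LYP-D3(BJ)/def2-SVP, 27.8 kcal/mol at B3LYP-D3(BJ)/6-31G(d), 32.3 kcal/mol at M06-2X/6-311+G(d,p), 35.1 kcal/mol at ωB97X-D/def2-SVP and 34.5 kcal/mol at ωB97M-V/def2-TZVP. The blind forecast of 30.0 kcal/mol for the barrier in electronic energy above the reactant at its lowest located minimum at ωB97M-V/def2-TZVP//B3LYP-D3(BJ)/def2-SVP in the gas phase lies 4.5 kcal/mol under the calculated value.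

Does the medium move this barrier? At B3LYP-D3(BJ)/def2-SVP, in electronic energy, the SMD (solvation model based on density) continuum model of acetonitrile in place of the gas phase moves the barrier, counted from the reactant at its lowest located minimum, by 0.1 kcal/mol: the two values count as about the same. At B3LYP-D3(BJ)/def2-SVP, in electronic energy, the SMD (solvation model based on density) continuum model of toluene in place of the gas phase moves the barrier, counted from the reactant at its lowest located minimum, by 0.2 kcal/mol: the two values count as about the same.

What separates the two ends of the step? The calculation sets a reaction energy of -2.4 kcal/mol at ωB97M-V/def2-TZVP//B3LYP-D3(BJ)/def2-SVP in the gas phase, in electronic energy, between the reactant and the product, each at its lowest located minimum between them.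

Next, the forming bond. The optimised structures have C3-C6 measuring 1.55 Å at the product end of the path and C3-C6 measuring 2.11 Å at the transition state. The forecast of 2.20 Å for C3-C6 is 0.09 Å longer than the calculated value and counts as a hit.

Then the bond that breaks. For this one the structures have C9-C4 measuring 1.55 Å at the reactant end of the path and C9-C4 measuring 2.07 Å at the transition state. The forecast of 2.10 Å for C9-C4 is 0.03 Å longer than the calculated value and counts as a hit.

How far have the bonds come at the saddle point? By bond order is meant the Wiberg bond order in the IAO basis, by charge the IAO charge, at B3LYP-D3(BJ)/def2-SVP. The two bonds in question stand at a C3-C6 bond order of 0.45 at the transition state and a C9-C4 bond order of 0.49. Around the ring come a C3-C1 bond order of 1.47 and a C8-C6 bond order of 1.44. The remaining two ring bonds show a C1-C9 bond order of 1.41 and a C4-C8 bond order of 1.38. C3-C6 stands at 45% of its change in bond order, and C9-C4 stands at 50% of its change in bond order. The two forming and breaking bonds have made 48% of their change in bond order on average, and the calculation adds a synchronicity of 0.96 at the transition state. Along the path the bonds change in one stage. The blind forecast that the transition state would be central holds: the transition state is central.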